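What barrier does the step `COC(=O)C[N:9]=[N+:6]=[N-:5].FC(F)(F)OC[C:4]#[CH:1]>>COC(=O)C[n:9]1[n:6][n:5][c:4](COC(F)(F)F)[cH:1]1` have at each of three levels of theory, and how far apart do those barriers lie?

On the azide, N9 carries a methylene group, and that methylene is joined to the ester group. N6 is the central nitrogen with the formal positive charge, and N5 is the terminal nitrogen with the formal negative charge; neither bears a group. On the alkyne, C1 is the terminal carbon and carries hydrogen, while C4 carries a methylene group, which leads through oxygen to the trifluoromethyl group.

As drawn, from left to right, this step is a 1,3-dipolar cycloaddition of an azide to an alkyne.

Two bonds form: N9-C1 and N5-C4. The drawn product places the ester-bearing methylene on N9 and the side chain with the trifluoromethyl group on C4, and C1 keeps its hydrogen. The formal charges of the azide are gone from the product. At the saddle point the reacting atoms form a ring of five atoms.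

That saddle point and the minima on both sides were optimised at B3LYP-D3(BJ)/def2-SVP, and each other level is a single point on those structures. How high does the saddle point stand at each level? And how far does each single point lie from the number that belongs to the geometry's own level?

Here the level is B3LYP-D3(BJ)/def2-SVP in the gas phase, energies are told in electronic energy and a barrier is measured from the separated molecules, save where something else is named. The step costs a barrier of 11.3 kcal/mol at B3LYP-D3(BJ)/def2-SVP in the gas phase, in electronic energy, above the separated molecules. The first single point brings a barrier of 15.4 kcal/mol at M06-2X/6-31G(d)//B3LYP-D3(BJ)/def2-SVP in the gas phase, in electronic energy, above the separated molecules. The second single point brings a barrier of 15.2 kcal/mol at ωB97X-D/def2-SVP//B3LYP-D3(BJ)/def2-SVP in the gas phase, in electronic energy, above the separated molecules.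

Now the two ends of the step, the azide and alkyne on one side and the ring product on the other. The energy between them starts from a reaction energy of -78.3 kcal/mol at B3LYP-D3(BJ)/def2-SVP in the gas phase, in electronic energy, between the separate, relaxed molecules of the two sides. The first single point gives a reaction energy of -82.6 kcal/mol at M06-2X/6-31G(d)//B3LYP-D3(BJ)/def2-SVP in the gas phase, in electronic energy, between the separate, relaxed molecules of the two sides. The second gives a reaction energy of -84.8 kcal/mol at ωB97X-D/def2-SVP//B3LYP-D3(BJ)/def2-SVP in the gas phase, in electronic energy, between the separate, relaxed molecules of the two sides.

What remains is the size of each shift in the barrier, taken in the same order. From B3LYP-D3(BJ)/def2-SVP to M06-2X/6-31G(d)//B3LYP-D3(BJ)/def2-SVP the barrier, counted from the separated molecules, rises by 4.1 kcal/mol; both barriers are in electronic energy in the gas phase. For the second single point, from B3LYP-D3(BJ)/def2-SVP to ωB97X-D/def2-SVP//B3LYP-D3(BJ)/def2-SVP the barrier, counted from the separated molecules, rises by 3.9 kcal/mol; both barriers are in electronic energy in the gas phase. Outside that comparison, ωB97M-V/def2-TZVP, which benchmarks usually find more accurate, gives this step a barrier of 16.9 kcal/mol and a reaction energy of -77.7 kcal/mol on the same geometries.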